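`CO[C-:5]([CH:3]=[CH2:2])[N+:9]#[C:6]C>>CO[C:5]1=[CH:3][CH2:2][C:6](C)=[N:9]1`

`C[C:6]#[N+:9][C-:5](c1cccc([N+](=O)[O-])c1)[CH:3]=[CH2:2]>>C[C:6]1=[N:9][C:5](c2cccc([N+](=O)[O-])c2)=[CH:3][CH2:2]1`

The two reactions shown share their class: either one, taken from left to right as drawn, is a 1,5-electrocyclisation of a C-vinyl nitrile ylide.

The single change between the two reactions is the group on C5: the methoxy member has a methoxy group there, the 3-nitrophenyl member a 3-nitrophenyl group. The left-hand side of each is an open chain with two formal charges. C5 is the negative carbon, bonded to C3 of a vinyl unit whose methylene end is C2, and to the positive nitrogen N9, which is triple-bonded to C6, the carbon bearing a methyl group. The right-hand side of each is a neutral five-membered ring of C5, C3, C2, C6 and N9.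

The right-hand side has one bond that the left-hand side lacks: C6-C2 forms and closes the ring. No bond breaks. C3-C2 drops to a single bond, and C5-C3 rises to a double bond. C6-N9 is drawn triple on the left and double on the right.

On both sides of both members, the changed group is attached directly to C5, an atom whose bonds change. The methoxy group joins C5 through its oxygen; the 3-nitrophenyl group joins it through a ring carbon, with the nitro group meta to that carbon. C5 stands one atom away from each end of the new bond: C3 lies between C5 and C2, N9 between C5 and C6.

The reaction energies compared come from the single level B3LYP-D3(BJ)/def2-SVP, for the gas phase; reaction energies are ranked with their signs, the more negative being the lower, and not ranked at 1.0 kcal/mol or less apart; structures are not part of the comparison: reactants and products are those of B3LYP-D3(BJ)/def2-SVP, and so are the harmonic frequencies; right-hand side less left-hand side, taken between the reactant and the product, each at its lowest located minimum: that is either member's reaction energy; in the free energies the temperature is 298.15 K and each molecule is an ideal gas at 1 atm.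

In electronic energy the reaction energy of the methoxy member is -45.8 kcal/mol and that of the 3-nitrophenyl member -43.0 kcal/mol; the two differ by 2.8 kcal/mol, with the methoxy member the lower.

The reaction energies in free energy are -41.8 kcal/mol (the methoxy member) and -39.1 kcal/mol (the 3-nitrophenyl member); the two differ by 2.7 kcal/mol, with the methoxy member the lower.

The 3-nitrophenyl member's reaction energy less the methoxy member's equals the energy of an exchange on paper, in which the 3-nitrophenyl member's reaction runs forwards and the methoxy member's backwards.

On going from electronic energy to free energy the reaction energy of the methoxy member shifts by +4.0 kcal/mol, the one of the 3-nitrophenyl member by +3.9 kcal/mol; the difference reads +2.8 kcal/mol in electronic energy and +2.7 kcal/mol in free energy and so changes by 0.1 kcal/mol.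

For this class the count runs over 112 pairs, which draw on 98 reactions: a reaction energy shifts by 3.9 kcal/mol in the median, a difference by 0.6 kcal/mol (sizes only); eight in ten differences change by 1.1 kcal/mol at most; a lower member can be named in electronic energy in 81 pairs: in free energy the same member is lower in 78, the other in none, and the call is too close in 3; this pair was itself counted.

If the pair is a new one of this class, the difference in electronic energy is kept as the estimate in free energy, with 1.1 kcal/mol either way covering eight cases out of ten; of the 81 ranked pairs the ranking survives in 78; one reaction energy alone shifts by 3.9 kcal/mol in the median, at least double the 0.6 kcal/mol of a difference; agreement between the two settings is counted; the accuracy of the harmonic treatment is a separate matter.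

Carried over unchanged, this pair's difference would be off by 0.1 kcal/mol, within the 1.1 kcal/mol allowed; and the methoxy member keeps the lower reaction energy from electronic energy to free energy.

How often such an estimate holds was counted on some computed cases of the class; for further cases it may hold less often.

The electronic reaction energies are better taken from ωB97M-V/def2-TZVP, which on the same geometries gives -54.4 kcal/mol for the methoxy member and -52.6 kcal/mol for the 3-nitrophenyl member.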